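Start from the drawing and the groups on it: `CCOC(=O)[C:8]1=[CH:2][CH2:3][S:5](=O)(=O)[C@@H:9]1C>>CCOC(=O)/[C:8]([CH:2]=[CH2:3])=[CH:9]\C.O=[S:5]=O`. C9 carries a methyl group and one hydrogen and is a stereocentre, and it is bonded to S5 and to C8. C8 carries the ethyl ester group and stands double-bonded to C2, which has one hydrogen. C3 is a methylene with two hydrogens and no group, bonded to C2 and S5. S5 sits between C3 and C9 and holds two oxo oxygens. The reactant's ring has five atoms: four carbons and the sulfur.

One molecule comes apart into two here. C3-S5 breaks and C9-S5 breaks, which opens the ring and frees S5 with its two oxygens as sulfur dioxide. The carbons C3, C2, C8 and C9 now form an open chain. In that chain C3-C2 rises to a double bond, C8-C9 rises to a double bond, and C2-C8 drops to a single bond. C3 ends as a methylene end of a diene, and C9 is now a double-bond carbon with its methyl group, no longer a stereocentre.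

We have computed 34 reactions of this reaction's class ourselves and counted them into a card (the numbers of one class's reactions, counted together); as drawn, each of them is a cheletropic loss of sulfur dioxide from a 3-sulfolene to a diene; all of them start from a 2-methyl-3-sulfolene with a group at position 3, or a 2-phenyl-3-sulfolene with a group at position 3 or 4; for each the path counted is the one that forms the new stereogenic double bond in the (Z) form. Energies are electronic energies at ωB97M-V/def2-TZVP//B3LYP-D3(BJ)/def2-SVP in the gas phase; a barrier counts from the minimum at the reactant end of the path. From 31.9 kcal/mol to 37.2 kcal/mol run the middle eight tenths of the card's barriers; the median of all is 33.0 kcal/mol. Estimating each member by the median of all the others gives a mean absolute error of 1.5 kcal/mol, and 74% of the members come out within two kcal/mol. Without this reaction in the count the card's median, its estimate, is 32.9 kcal/mol. Calculated, this reaction's barrier is 33.6 kcal/mol. This reaction's barrier falls inside the span of eight of ten of the card's barriers. The estimate came out 0.7 kcal/mol too low, a miss smaller than the card's mean error of 1.5 kcal/mol. The card tells the two breaking bonds by their length: in each of its reactions the shorter one and the longer one; at the saddle point, the shorter breaking bond (C9-S5 here) measures 2.17 Å to 2.29 Å in eight of ten of the card's reactions, 2.21 Å by the card's estimate and 2.27 Å in the calculation; the longer breaking bond (C3-S5 here) measures 2.36 Å to 2.52 Å in eight of ten of the card's reactions, 2.41 Å by the card's estimate and 2.38 Å in the calculation.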